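A look at the structures goes straight to the silyl group: `C[C:9](=[O:5])[C@@H:1](C(F)(F)F)[SiH3:4]>>C/[C:9]([O:5][SiH3:4])=[CH:1]\C(F)(F)F`. Si4 sits on C1 on the left and on O5 on the right. C1 also bears a hydrogen and the trifluoromethyl group, and C9 bears a methyl group. As drawn, from left to right, this step is a 1,3-shift of a silyl group from carbon to oxygen. Read off the drawing, Si4-O5 forms and Si4-C1 breaks in the same step, C9-O5 drops to a single bond and C1-C9 rises to a double bond.

The forecaster pictured a cyclic arrangement of Si4, C1, C9 and O5 with silicon bonded partly to carbon and partly to oxygen. It reasoned that carbanion-like character would develop on C1 as silicon moved toward oxygen. The forecaster argued that the trifluoromethyl group should stabilise this character and lower the barrier. It also reasoned that the ring geometry would force the angles at silicon and C9 away from their preferred values, and that this would keep the barrier substantial in spite of that help. The forecaster assumed that a shift of this kind would have both changing bonds moderately stretched. It expected Si4-O5 to remain beyond its final length at the saddle point. The forecaster concluded that the symmetric cyclic nature of the shift would place the transition state near the middle of the path.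

Now the calculation. The path runs in one stage, and the saddle point on it has a single imaginary frequency of 402i cm-1. Of the stretching of the two forming and breaking bonds in the imaginary mode, Si4-O5 makes up 45%.

The bond to carbon comes up next. The reactant has Si4-C1 measuring 1.93 Å at the reactant end of the path. The optimised structure then shows Si4-C1 measuring 2.27 Å at the transition state. The forecast of 2.25 Å for Si4-C1 came out 0.02 Å too short, which counts as a hit. Turning to the oxygen side, the same structure carries Si4-O5 measuring 1.94 Å, and the forecast of 2.05 Å for Si4-O5 came out 0.11 Å too long, which counts as a hit. The path ends with Si4-O5 measuring 1.69 Å at the product end of the path.

Energies are the next question. Energies are given in electronic energy at B3LYP-D3(BJ)/def2-SVP in the gas phase, unless something else is named, and a barrier is counted from the reactant at its lowest located minimum. Comparing the two sides yields a reaction energy in electronic energy between the separate, relaxed molecules of the two sides at B3LYP-D3(BJ)/def2-SVP in the gas phase that comes to -7.2 kcal/mol. The surrounding medium can then be switched on. Going from the gas phase to the SMD (solvation model based on density) continuum model of acetonitrile at B3LYP-D3(BJ)/def2-SVP, in electronic energy, moves the barrier, counted from the reactant at its lowest located minimum, by 0.8 kcal/mol, which counts as about the same. Going from the gas phase to the SMD (solvation model based on density) continuum model of toluene at B3LYP-D3(BJ)/def2-SVP, in electronic energy, moves the barrier, counted from the reactant at its lowest located minimum, by 0.1 kcal/mol, which counts as about the same. Back in the gas phase, recomputed energies on the same geometries give a 24.6 kcal/mol barrier in electronic energy above the reactant at its lowest located minimum at PBE0-D3(BJ)/def2-TZVP//B3LYP-D3(BJ)/def2-SVP in the gas phase. Another functional gives a 27.1 kcal/mol barrier in electronic energy above the reactant at its lowest located minimum at B3LYP/6-31G(d)//B3LYP-D3(BJ)/def2-SVP in the gas phase. A third gives a 30.1 kcal/mol barrier in electronic energy above the reactant at its lowest located minimum at ωB97X-D/6-311+G(d,p)//B3LYP-D3(BJ)/def2-SVP in the gas phase. The reference value is a 28.1 kcal/mol barrier in electronic energy above the reactant at its lowest located minimum at B3LYP-D3(BJ)/def2-SVP in the gas phase. The blind forecast of 28.0 kcal/mol for the barrier in electronic energy above the reactant at its lowest located minimum at B3LYP-D3(BJ)/def2-SVP in the gas phase came out 0.1 kcal/mol too low, which counts as a hit.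

How far have the bonds come at the saddle point? By bond order is meant the Wiberg bond order in the IAO basis, by charge the IAO charge. The structure has Si4-O5 with a bond order of 0.45 at the transition state and Si4-C1 with a bond order of 0.40. The two bonds of the carbonyl frame stand at C1-C9 with a bond order of 1.27 and C9-O5 with a bond order of 1.44. Silicon carries 0.64 e on Si4 at the reactant end of the path and then 0.75 e on Si4 at the transition state. Oxygen carries -0.38 e on O5 at the reactant end of the path and then -0.46 e on O5 at the transition state. Si4-O5 stands at 56% of its change in bond order, and Si4-C1 stands at 54% of its change in bond order. The two forming and breaking bonds have made 55% of their change in bond order on average, with a synchronicity of 0.98 at the transition state. The blind forecast that the transition state would be central holds: the transition state is central.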